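`Fc1ccc([N:5]=[N+:1]=[N-:3])cc1.N#CC[CH:6]=[CH2:9]`

In the azide, N5 carries a fluorophenyl ring, with the fluorine para to N5, and is joined to N1, the central nitrogen with the formal positive charge. N3 stands at the other end of the chain, bears the formal negative charge and has no substituent. In the alkene, C6 bears one hydrogen and a cyanomethyl group, while C9 is a methylene end. The cyano group is separated from C6 by a methylene group and stays untouched in the drawing. The reaction as drawn is `Fc1ccc([N:5]=[N+:1]=[N-:3])cc1.N#CC[CH:6]=[CH2:9]>>N#CC[C@H:6]1[N:5](c2ccc(F)cc2)[N:1]=[N:3][CH2:9]1`.

As drawn, from left to right, this step is a 1,3-dipolar cycloaddition of an azide to an alkene.

Comparing the two sides, N5-C6 forms and N3-C9 forms, so each end of the azide chain meets one carbon of the alkene. N5-N1 drops to a single bond, and C6-C9 drops to a single bond. N1 stays joined to both N5 and N3 on the two sides. The product holds a five-membered ring, with the fluorophenyl ring on N5, the cyanomethyl group on C6 and a ring methylene at C9 bonded to N3. The product carries no formal charges.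

Where bonds are followed along the path, the bond orders are of Wiberg's kind, in the IAO basis. Energies along the path keep to the setting, unless another is named: electronic energy, B3LYP-D3(BJ)/def2-SVP, the gas phase, with a barrier measured from the complex of the two partners. The atom pairs to look at are N5 with C6 and N3 with C9. The point at 4% of the stretch of the path in which the bonds change has an electronic energy at B3LYP-D3(BJ)/def2-SVP in the gas phase of 8.8 kcal/mol above the complex of the two partners, with 2.55 Å for N5-C6 (bond order 0.06), 2.56 Å for N3-C9 (0.06).

Where does the transition state lie? The transition state is reached at 45% of the stretch of the path in which the bonds change. How high does it stand? The saddle point of the path carries an 18.7 kcal/mol barrier at B3LYP-D3(BJ)/def2-SVP in the gas phase, in electronic energy, above the complex of the two partners. Beside it stands a 23.4 kcal/mol barrier at ωB97M-V/def2-TZVP//B3LYP-D3(BJ)/def2-SVP in the gas phase, in electronic energy, above the complex of the two partners. How far have the two forming bonds come at the transition state? At the transition state the two forming bonds stand, on average, at 37% of their change in bond order; under 40% counts as early and over 60% as late, so it is early; the per cent of the stretch measures something else, the place on the way. The path runs in one stage.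

The atoms to look at next are again N5, C6, N3 and C9. The point at 73% of the stretch of the path in which the bonds change has an electronic energy at B3LYP-D3(BJ)/def2-SVP in the gas phase of 8.3 kcal/mol above the complex of the two partners, with 1.90 Å for N5-C6 (bond order 0.65), 1.74 Å for N3-C9 (0.79). The point at 73% of that stretch is not the path's end: its energy stands 28.4 kcal/mol above the minimum at the product end of the path. The calculation gives a -20.1 kcal/mol reaction energy at B3LYP-D3(BJ)/def2-SVP in the gas phase, in electronic energy, between the minima at the two ends of the path.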